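Start with what sits on the reacting atoms in `[CH2:4]=[O+:9][O-:6].Brc1ccc(C[OH:5])cc1>>Brc1ccc(C[O:5][CH2:4][O:9][OH:6])cc1`. The step drawn here, read from left to right, is a gas-phase addition of the O-H bond of a single water or alcohol molecule across a carbonyl oxide. The carbonyl oxide `[CH2:4]=[O+:9][O-:6]` is a chain of three heavy atoms: C4, O9 and O6. C4, at the carbon end of that chain, carries two hydrogens and no further group. O9, in the middle, carries the formal positive charge, and O6, at the oxygen end, carries the formal negative charge. The alcohol `Brc1ccc(C[OH:5])cc1` brings O5, which carries H5 on one side and a methylene group on the other. That methylene group links the oxygen to a benzene ring. The ring has six carbons and a bromine para to the side chain. Next to the reacting atoms, then, the alcohol side has its methylene group, and the oxide side has the two hydrogens on C4.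

Now the bond changes, read straight from the drawing. The alcohol oxygen goes to the carbon end of the oxide: C4-O5 forms. H5 leaves that oxygen: O5-H5 breaks. H5 then lands on the oxygen end of the oxide: O6-H5 forms. That makes two bonds formed and one broken, with the one hydrogen passing between two oxygens. C4-O9 drops to a single bond on the way from the oxide to the product. The two reactants give a single product, `Brc1ccc(C[O:5][CH2:4][O:9][OH:6])cc1`, with nothing lost, and that product is a hydroperoxide. Read along its chain from the ring, the order is the methylene group, O5, C4, O9, O6 and H5. The three atoms of the oxide stay joined in their old order inside this chain, with the alcohol oxygen attached at the carbon end and the hydrogen at the oxygen end. C4 now carries O5, O9 and the two hydrogens it started with. The formal charges of the oxide are gone, and every atom of the product is neutral as drawn. The methylene group, the ring and the bromine appear unchanged on both sides of the arrow.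

At B3LYP-D3(BJ)/def2-SVP in the gas phase: electronic energies, counted from the complex of the two partners; a bond's progress is the share made of its change in Wiberg bond order between the path's two ends. The step has a barrier of 7.8 kcal/mol and a reaction energy of -38.9 kcal/mol. The saddle point has C4-O5 at 2.02 Å (bond order 0.34), O6-H5 at 1.50 Å (bond order 0.25) and O5-H5 at 1.06 Å (bond order 0.63). There the three forming and breaking bonds have come 23% of their way on the mean; in its class, 79 steps computed alike, the median is 27% and eight of ten lie between 20% and 32%: this step lies inside that span. Of these steps the half with a reaction energy of -31.0 kcal/mol or under has its saddle points at a median of 23%, the other half at 29%: in this class the bonds have come less far at the saddle points of the more downhill steps; this step is of the more downhill half. Beside two other classes computed alike, from the most downhill on, each with its median reaction energy and the median of how far the bonds have come at its saddle points: an oxidation of a sulfoxide to a sulfone by a peracid, 47 steps: -64.1 kcal/mol, 24%; this step's class, 79 steps: -31.0 kcal/mol, 27%; a [1,5]-sigmatropic hydrogen shift, 648 steps: -1.4 kcal/mol, 49%. In this step's class the bonds have come within 7 points of the class's median in eight of ten or more of the steps: so much to allow for on a next step of the class; less far the more downhill that next step is.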